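`CC(C)O[c:2]1[n:1][n:5][cH:3][n:6][n:10]1.C[C:8]#[CH:7]`

Two bonds have to be made, C2-C7 and C3-C8, and no bond has to break outright. Here is the step as drawn: `CC(C)O[c:2]1[n:1][n:5][cH:3][n:6][n:10]1.C[C:8]#[CH:7]>>CC(C)O[C@@:2]12[N:1]=[N:5][C@@H:3]([N:6]=[N:10]1)[C:8](C)=[CH:7]2`. I read it straight off the drawing. The ring of `CC(C)O[c:2]1[n:1][n:5][cH:3][n:6][n:10]1` has six atoms: C2, N1, N5, C3, N6 and N10. C2 carries the isopropoxy group and C3 carries a hydrogen. C2 and C3 are joined through N1 and N5 on one side and through N10 and N6 on the other. In `[CH:7]#[C:8]C`, C7 is the end with the hydrogen and C8 is the end with the methyl group. So the hydrogen end bonds to C2 and the methyl end bonds to C3.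

The rest is change of bond order. C7-C8 goes from a triple bond to a double bond. N1-N5 rises to a double bond, and N10-N6 does too. C2-N1, C2-N10, N6-C3 and N5-C3 each drop to a single bond. In the product, `C[C:8]1=[CH:7][C@:2]2(OC(C)C)[N:1]=[N:5][C@H:3]1[N:6]=[N:10]2`, C2 and C3 are linked by three bridges: N1-N5, N10-N6 and C7-C8.

As drawn, from left to right, this step is a Diels-Alder reaction of an azine with an alkyne.

Now I fix where the structures come from. The saddle point and the minima on both sides were optimised at B3LYP-D3(BJ)/def2-SVP. Every other level here is a single point on those structures. I have three questions. How high is this saddle point at the level of its own geometry? What do M06-2X/def2-TZVP and ωB97X-D/def2-TZVP give for the same structure? And how far does each lie from the geometry's own number?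

Energies are given in electronic energy at B3LYP-D3(BJ)/def2-SVP in the gas phase and a barrier is counted from the separated molecules, unless something else is named.

I start with the home number: the calculation gives a barrier of 16.4 kcal/mol in electronic energy above the separated molecules at B3LYP-D3(BJ)/def2-SVP in the gas phase. I take the single points in turn. The first of them comes to a barrier of 20.1 kcal/mol in electronic energy above the separated molecules at M06-2X/def2-TZVP//B3LYP-D3(BJ)/def2-SVP in the gas phase. The second comes to a barrier of 22.6 kcal/mol in electronic energy above the separated molecules at ωB97X-D/def2-TZVP//B3LYP-D3(BJ)/def2-SVP in the gas phase.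

Now the two ends of the step. How do product and reactants lie against each other? The home value is a -34.5 kcal/mol reaction energy in electronic energy between the separate, relaxed molecules of the two sides at B3LYP-D3(BJ)/def2-SVP in the gas phase. Beside it I put a -31.6 kcal/mol reaction energy in electronic energy between the separate, relaxed molecules of the two sides at M06-2X/def2-TZVP//B3LYP-D3(BJ)/def2-SVP in the gas phase. The third value is a -32.1 kcal/mol reaction energy in electronic energy between the separate, relaxed molecules of the two sides at ωB97X-D/def2-TZVP//B3LYP-D3(BJ)/def2-SVP in the gas phase.

Back to the barrier, and to the third question. I keep the same order of levels.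

From B3LYP-D3(BJ)/def2-SVP to M06-2X/def2-TZVP//B3LYP-D3(BJ)/def2-SVP the barrier, counted from the separated molecules, rises by 3.7 kcal/mol; both barriers are in electronic energy in the gas phase.

That leaves the second single point.

From B3LYP-D3(BJ)/def2-SVP to ωB97X-D/def2-TZVP//B3LYP-D3(BJ)/def2-SVP the barrier, counted from the separated molecules, rises by 6.2 kcal/mol; both barriers are in electronic energy in the gas phase.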